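The forecaster saw the structures and was told which bonds change, the level, the medium and what was being asked, and it saw no computed number of any kind. On the page stood this step: `N#C[C@@H]1[C@@H](Cl)[C@H:6]2[CH:5]=[CH:4][C@@H:1]1[C:9](=O)[O:2]2>>O=[C:9]=[O:2].N#C[C@@H]1[C@@H](Cl)[CH:6]=[CH:5][CH:4]=[CH:1]1`. As a synthetic chemist I read the left side the way I read any drawing. A six-membered carbon ring holds one double bond, between C4 and C5. The cyano group and the chlorine sit on neighbouring ring carbons, the cyano carbon joined to C1 and the chlorine carbon joined to C6. A two-atom bridge spans the ring from C1 to C6, with the carbonyl carbon C9 on one end and the oxygen O2 on the other, so the whole thing is a lactone locked across a six-membered ring.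

On the right side the bridge has left as carbon dioxide and the ring carries two double bonds. The ring keeps all six of its atoms; only the bridge leaves. To get there, C1-C9 and C6-O2 break. C1-C4 and C5-C6 each rise to a double bond, C4-C5 drops to a single bond, and O2-C9 rises to a double bond. The cyano carbon and the chlorine carbon stay as drawn, each still carrying its group. The step drawn here, read from left to right, is a retro-Diels-Alder loss of carbon dioxide from the bicyclic adduct of a 2-pyrone and an alkene.

The forecaster expected both breaking bonds to stand past their normal lengths at the transition state. It guessed a separate distance for each of them. It judged the cyano group and the chlorine too remote from the reacting atoms to change the barrier much. It thought the two groups could offer slight inductive help and nothing beyond that. The forecaster derived its barrier from the idea that bridged lactones of this kind should lose carbon dioxide on moderate heating. It pictured the new diene as partly formed at the transition state. The forecaster concluded that the transition state should be central.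

Now to the calculation, starting with the height of the climb, the first thing I look at when planning a step. For what follows, the level is ωB97M-V/def2-TZVP//B3LYP-D3(BJ)/def2-SVP in the gas phase, the energies are given in enthalpy and a barrier is counted from the minimum at the reactant end of the path, unless something else is named. How high is the climb? One set of structures, the saddle point and the minima on both sides as optimised at B3LYP-D3(BJ)/def2-SVP, gives a barrier in enthalpy above the minimum at the reactant end of the path in the gas phase of 30.4 kcal/mol at B3LYP-D3(BJ)/def2-SVP, 29.7 kcal/mol at B3LYP-D3(BJ)/6-31G(d), 38.4 kcal/mol at M06-2X/def2-TZVP, 35.6 kcal/mol at ωB97X-D/def2-TZVP and 37.7 kcal/mol at ωB97M-V/def2-TZVP. The blind forecast of 32.0 kcal/mol for the barrier in enthalpy above the minimum at the reactant end of the path at ωB97M-V/def2-TZVP//B3LYP-D3(BJ)/def2-SVP in the gas phase was 5.7 kcal/mol too low.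

A chemist also asks what a solvent around the molecule does to that climb. At B3LYP-D3(BJ)/def2-SVP, in electronic energy, the SMD (solvation model based on density) continuum model of acetonitrile in place of the gas phase lowers the barrier, counted from the reactant at its lowest located minimum, by 1.9 kcal/mol. At B3LYP-D3(BJ)/def2-SVP, in electronic energy, the SMD (solvation model based on density) continuum model of toluene in place of the gas phase moves the barrier, counted from the reactant at its lowest located minimum, by 0.9 kcal/mol: the two values count as about the same. The other end of the path is the next stop, and there the calculation arrives at a reaction energy of -8.7 kcal/mol at ωB97M-V/def2-TZVP//B3LYP-D3(BJ)/def2-SVP in the gas phase, in enthalpy, between the minima at the two ends of the path.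

Back to the atoms, and to the two bonds that have to go. The starting lactone has C1-C9 measuring 1.53 Å at the reactant end of the path and C6-O2 measuring 1.45 Å. At the saddle point the carbon side of the bridge comes up for inspection. The optimised structure there shows C1-C9 measuring 1.78 Å at the transition state. The forecast of 2.15 Å for C1-C9 was 0.37 Å too long. The oxygen side of the bridge comes next, with C6-O2 measuring 2.18 Å. The forecast of 2.30 Å for C6-O2 was 0.12 Å too long, which counts as a hit.

Distances tell me where the atoms sit, and for the bonding itself, charges are IAO charges and bond orders are Wiberg bond orders in the IAO basis, at B3LYP-D3(BJ)/def2-SVP. The two breaking bonds stand at C1-C9 with a bond order of 0.60 at the transition state and C6-O2 with a bond order of 0.27. Around the ring the same structure gives C1-C4 with a bond order of 1.26, C5-C6 with a bond order of 1.43 and C4-C5 with a bond order of 1.46. The bridge itself carries O2-C9 with a bond order of 1.48. Turning the breaking bonds into progress along the path, C1-C9 has made 36% of its change in bond order, while C6-O2 has made 70% of its change in bond order. As for the sequence, along the path C1-C9 lags behind C6-O2, and along the path the bonds change in one stage. The two breaking bonds have made 53% of their change in bond order on average at the transition state. The blind forecast that the transition state would be central holds: the transition state is central.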